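Reading the bonds off `O=C(C(F)(F)F)/[CH:2]=[S+:6]/[O-:7].c1cc(C[C:5]#[CH:8])co1>>O=C(C(F)(F)F)[C@H:2]1[S:6][O:7][C:5](Cc2ccoc2)=[CH:8]1`, C2-C8 and O7-C5 are the two that have to form. Nothing has to break outright. C2-S6 drops to a single bond, and C8-C5, drawn triple on the left, is drawn double on the right. C2 carries the carbonyl group with its trifluoromethyl, and C5 carries the methylene link to the furan ring. The terminal carbon C8 ends up on C2 and the inner alkyne carbon C5 ends up on O7, so a ring of five atoms closes through C2, S6, O7, C5 and C8. The formal charges on S6 and O7 are gone in the product.

The step drawn here, read from left to right, is a 1,3-dipolar cycloaddition of a sulfine (a thiocarbonyl oxide) to an alkyne. This sulfine has two forms, and this step starts from the one with the larger group on carbon across from the oxygen; its barrier and reaction energy count from that form alone.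

In the computed transition state the reacting atoms form a ring of five atoms, and the arrangement is s-cis, with the oxygen of the carbonyl group on C2 on the same side of its bond to C2 as the double bond C2-S6.

For a chemist planning this, the questions are plain. How high is the barrier? Counted from what? How much of that number depends on the method used for the energy, and on the medium around the molecules? And where does the step end?

What follows is electronic energy at ωB97M-V/def2-TZVP on geometries from B3LYP-D3(BJ)/def2-SVP in the gas phase, with each barrier counted from the separated molecules, wherever nothing else is named. The climb to the saddle point comes to a 20.3 kcal/mol barrier at ωB97M-V/def2-TZVP//B3LYP-D3(BJ)/def2-SVP in the gas phase, in electronic energy, above the separated molecules.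

Two partners can also sit together in a complex at the reactant end of the path, and that minimum is a starting point of its own. The same saddle point then carries a 24.5 kcal/mol barrier at ωB97M-V/def2-TZVP//B3LYP-D3(BJ)/def2-SVP in the gas phase, in electronic energy, above the complex of the two partners. How far apart do the two starting points lie with the method that made the geometries? Counted from the complex of the two partners the barrier in electronic energy at B3LYP-D3(BJ)/def2-SVP in the gas phase is 7.3 kcal/mol higher than counted from the separated molecules. The depth of the complex is no sharp number here: in a double-zeta basis close partners borrow each other's basis functions, and that lowers both the complex and the transition state by a few kcal/mol against the separated molecules.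

Now hold the geometries still and change only the method behind the energy. On the geometries optimised at B3LYP-D3(BJ)/def2-SVP, the saddle point's and those of the minima on both sides, the barrier in electronic energy above the separated molecules in the gas phase comes to 8.9 kcal/mol at B3LYP-D3(BJ)/def2-SVP, 15.2 kcal/mol at B3LYP/6-31G(d), 16.6 kcal/mol at ωB97X-D/6-311+G(d,p) and 20.3 kcal/mol at ωB97M-V/def2-TZVP. Starting from the method that made the geometries, from B3LYP-D3(BJ)/def2-SVP to B3LYP/6-31G(d)//B3LYP-D3(BJ)/def2-SVP the barrier, counted from the separated molecules, rises by 6.3 kcal/mol; both barriers are in electronic energy in the gas phase. On the same footing, from B3LYP-D3(BJ)/def2-SVP to ωB97X-D/6-311+G(d,p)//B3LYP-D3(BJ)/def2-SVP the barrier, counted from the separated molecules, rises by 7.7 kcal/mol; both barriers are in electronic energy in the gas phase.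

Last comes the medium, with two continuum models for each of two solvents. One solvent, two models: the barrier, counted from the separated molecules, rises by 1.9 kcal/mol on the way from the gas phase into a conductor-like polarizable continuum model of toluene, at B3LYP-D3(BJ)/def2-SVP, in electronic energy, and the barrier, counted from the separated molecules, rises by 1.4 kcal/mol on the way from the gas phase into the SMD (solvation model based on density) continuum model of toluene, at B3LYP-D3(BJ)/def2-SVP, in electronic energy. The other solvent gets the same treatment: the barrier, counted from the separated molecules, rises by 3.4 kcal/mol on the way from the gas phase into a conductor-like polarizable continuum model of acetonitrile, at B3LYP-D3(BJ)/def2-SVP, in electronic energy, and the barrier, counted from the separated molecules, rises by 2.5 kcal/mol on the way from the gas phase into the SMD (solvation model based on density) continuum model of acetonitrile, at B3LYP-D3(BJ)/def2-SVP, in electronic energy.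

Where does the step lead? The step shows a -51.0 kcal/mol reaction energy at ωB97M-V/def2-TZVP//B3LYP-D3(BJ)/def2-SVP in the gas phase, in electronic energy, between the minima at the two ends of the path. The path also has a -58.4 kcal/mol reaction energy at B3LYP-D3(BJ)/def2-SVP in the gas phase, in electronic energy, between the minima at the two ends of the path.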